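Notes to self, four rival paths from one pair of molecules.

Shared by all four: the same starting structures, the diene `Br[C:6]([CH:4]=[CH2:9])=[CH2:3]` and the imine `C/[N:1]=[CH:5]/C1CC1`, with bromine on C6 of the diene and a cyclopropyl group on C5 of the imine. C3 and C9 are the two diene ends, and C5 and N1 are the two imine atoms that receive them. On every path two bonds form, and the reacting atoms make a ring of six atoms at the transition state. In the drawn products, C4-C6 has risen to a double bond, and C3-C6, C4-C9 and C5-N1 have dropped to single bonds.

The paths differ in which diene end goes to which imine atom, and in the name exo or endo, with the cyclopropyl group as the reference. The para pairing, as drawn, is `Br[C:6]([CH:4]=[CH2:9])=[CH2:3].C/[N:1]=[CH:5]/C1CC1>>C[N:1]1[CH2:3][C:6](Br)=[CH:4][CH2:9][C@H:5]1C1CC1`: here C3-N1 and C9-C5 form, on both the exo para and the endo para path, ending at `CN1CC(Br)=CC[C@H]1C1CC1`. The meta pairing is `Br[C:6]([CH:4]=[CH2:9])=[CH2:3].C/[N:1]=[CH:5]/C1CC1>>C[N:1]1[CH2:9][CH:4]=[C:6](Br)[CH2:3][C@@H:5]1C1CC1`: here C9-N1 and C3-C5 form, ending at `CN1CC=C(Br)C[C@@H]1C1CC1` on the exo meta path and at `CN1CC=C(Br)C[C@H]1C1CC1` on the endo meta path. These two products are mirror images, and each path gives both enantiomers.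

Open questions. How far has each new bond come at each transition state? Which pairing has the lower barrier? Does exo or endo go with the lower barrier? And what differs between the saddle points?

Convention for what comes next: bond orders are Wiberg bond orders in the IAO basis and charges are IAO charges, at B3LYP-D3(BJ)/def2-SVP.

Start with the exo para path, where the optimised structure has lengths of 2.74 Å for C9-C5 and 1.81 Å for C3-N1 at the transition state of the exo para path. Which of the two has come further? At the transition state of the exo para path, C3-N1 is further along than C9-C5, and the transition state of the exo para path is early.

Next, the endo para path shows lengths of 2.57 Å for C9-C5 and 1.79 Å for C3-N1 at the transition state of the endo para path. Here C3-N1 is further along than C9-C5 at the transition state of the endo para path, and the transition state of the endo para path is central.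

Over to the meta pairing, where the exo meta path has lengths of 2.70 Å for C3-C5 and 1.83 Å for C9-N1 at the transition state of the exo meta path. Then at the transition state of the exo meta path, C3-C5 is less advanced than C9-N1, and the transition state of the exo meta path is early.

The endo meta path shows lengths of 2.37 Å for C3-C5 and 1.92 Å for C9-N1 at the transition state of the endo meta path, and the transition state of the endo meta path is central.

Now the heights of these four saddle points. The convention: unless something else is named, barriers are counted from the separated molecules and given in electronic energy, in the gas phase, at ωB97M-V/def2-TZVP//B3LYP-D3(BJ)/def2-SVP. Set side by side in the calculation, the barriers stand in rising order of the barrier in electronic energy above the separated molecules at ωB97M-V/def2-TZVP//B3LYP-D3(BJ)/def2-SVP in the gas phase: the exo meta path, 22.4 kcal/mol; the exo para path, 23.6 kcal/mol; the endo meta path, 25.4 kcal/mol; the endo para path, 26.7 kcal/mol.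

Back to the pairing question, for the two exo paths: the exo meta path is favoured over the exo para path, of the paths computed. Between those two, the barrier in electronic energy above the separated molecules at ωB97M-V/def2-TZVP//B3LYP-D3(BJ)/def2-SVP in the gas phase of the exo meta path lies 1.2 kcal/mol below that of the exo para path. Within the meta pairing, the barrier in electronic energy above the separated molecules at ωB97M-V/def2-TZVP//B3LYP-D3(BJ)/def2-SVP in the gas phase of the exo meta path lies 3.0 kcal/mol below that of the endo meta path. Across both changes of path, the barrier in electronic energy above the separated molecules at ωB97M-V/def2-TZVP//B3LYP-D3(BJ)/def2-SVP in the gas phase of the exo meta path lies 4.3 kcal/mol below that of the endo para path.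

Now the charges at the saddle points, one imine atom at a time. For N1, in rising order of the charge on N1 at the transition state: the endo meta path, -0.22 e; the endo para path, -0.18 e, and the exo meta path, -0.17 e, and the exo para path, -0.16 e, about the same. For C5, in rising order of the charge on C5 at the transition state: the exo para path, 0.00 e, and the exo meta path, 0.01 e, about the same; the endo meta path, 0.04 e, and the endo para path, 0.04 e, about the same.

Does the charge on C5 at the transition state go along with the barrier?

Among the four paths, in every pair that differs in both, the lower barrier in electronic energy above the separated molecules at ωB97M-V/def2-TZVP//B3LYP-D3(BJ)/def2-SVP in the gas phase goes with the less positive charge on C5 at the transition state; in two further pairs the barrier differs though that charge does not.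

Turning to the diene ends, the exo para path has a charge of -0.36 e on C9 at the transition state of the exo para path and a charge of -0.16 e on C3. The endo para path has a charge of -0.37 e on C9 at the transition state of the endo para path and a charge of -0.17 e on C3. The exo meta path has a charge of -0.37 e on C3 at the transition state of the exo meta path and a charge of -0.15 e on C9. The endo meta path has a charge of -0.35 e on C3 at the transition state of the endo meta path and a charge of -0.17 e on C9.

What about the two sides of the reaction as a whole? For the products, in rising order of the reaction energy in electronic energy between the separate, relaxed molecules of the two sides at ωB97M-V/def2-TZVP//B3LYP-D3(BJ)/def2-SVP in the gas phase: the endo meta path, -34.5 kcal/mol, and the exo meta path, -34.5 kcal/mol, and the endo para path, -34.0 kcal/mol, and the exo para path, -34.0 kcal/mol, about the same.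

To close, the barriers from the geometry step, for comparison by eye. The exo paths come to a barrier on the exo meta path of 16.4 kcal/mol in electronic energy above the separated molecules at B3LYP-D3(BJ)/def2-SVP in the gas phase and a barrier on the exo para path of 17.0 kcal/mol in electronic energy above the separated molecules at B3LYP-D3(BJ)/def2-SVP in the gas phase. The endo paths come to a barrier on the endo meta path of 19.4 kcal/mol in electronic energy above the separated molecules at B3LYP-D3(BJ)/def2-SVP in the gas phase and a barrier on the endo para path of 20.3 kcal/mol in electronic energy above the separated molecules at B3LYP-D3(BJ)/def2-SVP in the gas phase.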